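A first look at the structures: `C[N+:2](=[CH2:9])[N-:1]C(=O)C(F)(F)F.CC(=O)[C:5]#[CH:4]>>CC(=O)[C:5]1=[CH:4][CH2:9][N:2](C)[N:1]1C(=O)C(F)(F)F`.

The forecaster reasoned that the ketone on C5 should withdraw electron density from the triple bond. It reasoned that this would make the terminal carbon C4 the electrophilic position of the alkyne.

The step drawn here, read from left to right, is a 1,3-dipolar cycloaddition of an azomethine imine to an alkyne. Partner A is `[CH2:9]=[N+:2](C)[N-:1]C(=O)C(F)(F)F`, which bears N1, N2 and C9, and partner B is `[CH:4]#[C:5]C(C)=O`, which bears C4 and C5.

On the left, N2 carries a methyl group and the formal positive charge, N1 carries the trifluoroacetyl group and the formal negative charge, and C9 is a methylene end double-bonded to N2. On the right, C4 bears one hydrogen and C5 bears the acetyl group. In the product, C9-C4 and N1-C5 are new bonds, and they close a five-membered ring of N1, N2, C9, C4 and C5. C9-N2 drops to a single bond, and C4-C5 stands as the double bond of that ring.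

What should the two contacts look like at the transition state? The forecaster argued that the trifluoroacetyl group should drain N1 and leave it a poorer nucleophile. It mistook C9 for the most nucleophilic end of the dipole, which in an azomethine imine is the terminal nitrogen, here N1. The forecaster expected the C9 to C4 contact to lead at the transition state and the N1 to C5 contact to stay long.

How high should the barrier be? The forecaster judged that the activated alkyne and a small orbital gap should keep the electronic barrier low. It reasoned that the trifluoroacetyl group would stabilize the dipole and dampen its reactivity. It expected an entropic cost for bringing two molecules together at one transition state. The forecaster reasoned that these effects would pull the barrier in opposite directions.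

And the look of the transition state? The forecaster concluded that two long forming bonds and a slightly stretched triple bond should place it early on the path.

Now the carbon-carbon contact. The finished ring has C9-C4 measuring 1.52 Å at the product end of the path, and the optimised saddle point has C9-C4 measuring 2.21 Å at the transition state. The forecast of 2.20 Å for C9-C4 came out 0.01 Å too short, which counts as a hit.

The carbon-nitrogen contact comes next. The computed product has N1-C5 measuring 1.43 Å at the product end of the path, and the saddle point has N1-C5 measuring 2.42 Å at the transition state. The forecast of 2.50 Å for N1-C5 came out 0.08 Å too long, which counts as a hit.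

How far have the bonds come? On the bonds themselves, the bond orders are of Wiberg's kind, in the IAO basis, at B3LYP-D3(BJ)/def2-SVP. The two new bonds carry a bond order of 0.31 for C9-C4 at the transition state and a bond order of 0.18 for N1-C5. The two old multiple bonds stand at a bond order of 1.44 for C9-N2 and a bond order of 2.55 for C4-C5. C9-C4 has made 30% of its change in bond order, and N1-C5 has made 18% of its change in bond order. The two forming bonds have made 24% of their change in bond order on average. The blind forecast that the transition state would be early holds: the transition state is early. Along the path C9-C4 changes before N1-C5, and along the path the bonds change in one stage.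

What does reaching that geometry cost? For the energies, unless the sentence names something else, read every energy as free energy (harmonic, 1 M) at ωB97M-V/def2-TZVP on geometries from B3LYP-D3(BJ)/def2-SVP in the gas phase and every barrier as measured from the separated molecules. Shaping each partner for the saddle point has a price: the electronic distortion energy of partner A at B3LYP-D3(BJ)/def2-SVP in the gas phase, 21.1 kcal/mol, is larger than that of partner B, 6.9 kcal/mol. Against this price stands an electronic interaction energy of -21.2 kcal/mol between the two distorted partners at the transition state at B3LYP-D3(BJ)/def2-SVP in the gas phase. The overall step comes with a -44.3 kcal/mol reaction energy at ωB97M-V/def2-TZVP//B3LYP-D3(BJ)/def2-SVP in the gas phase, in free energy (harmonic, 1 M), between the separate, relaxed molecules of the two sides.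

How high is the climb? The first figure is a barrier of 6.9 kcal/mol at B3LYP-D3(BJ)/def2-SVP in the gas phase, in electronic energy, above the separated molecules. With the saddle point and the minima on both sides kept as optimised at B3LYP-D3(BJ)/def2-SVP, the barrier in free energy (harmonic, 1 M) above the separated molecules in the gas phase comes to 19.2 kcal/mol at B3LYP-D3(BJ)/def2-SVP, 27.3 kcal/mol at B3LYP/6-31G(d), 25.5 kcal/mol at M06-2X/6-311+G(d,p), 18.9 kcal/mol at PBE0-D3(BJ)/def2-SVP and 25.8 kcal/mol at ωB97M-V/def2-TZVP. The blind forecast of 23.0 kcal/mol for the barrier in free energy (harmonic, 1 M) above the separated molecules at ωB97M-V/def2-TZVP//B3LYP-D3(BJ)/def2-SVP in the gas phase came out 2.8 kcal/mol too low.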